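The bonds to be made and broken can be read from the drawn reaction, `COC(=O)[C@H:7](F)[CH2:6][O:1][C:4](SC)=[S:3]>>COC(=O)[C:7](F)=[CH2:6].CS[C:4](=[O:1])[SH:3]`: H7-S3 forms, while H7-C7 and C6-O1 break. In the reactant H7 is bonded to C7, the carbon that also bears fluorine, the ester group and C6. O1 links C6 to C4, and C4 carries the methylthio group and the doubly bonded sulfur S3. On the product side C7-C6 rises to a double bond, O1-C4 rises to a double bond and C4-S3 drops to a single bond. The step gives two molecules, `C=C(F)C(=O)OC` and `CSC(=O)S`.

The step drawn here, read from left to right, is a Chugaev elimination.

What shape does the saddle point between these two sides have? The geometry was optimised at B3LYP-D3(BJ)/def2-SVP, and at the saddle point found there the reacting atoms form a ring of six atoms. The non-reacting carbonyl group on C7 is s-cis: its oxygen lies on the same side of its bond to C7 as the forming double bond C7-C6. The minima on both sides come from that level too, and every other level in this text is a single point on those geometries.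

How high is the barrier on these structures, and how far apart do the two sides lie? Energies are given in electronic energy at B3LYP-D3(BJ)/def2-SVP in the gas phase and a barrier is counted from the reactant at its lowest located minimum, unless something else is named. The calculation gives a 39.9 kcal/mol barrier at B3LYP-D3(BJ)/def2-SVP in the gas phase, in electronic energy, above the reactant at its lowest located minimum. Between the two sides stands a 10.0 kcal/mol reaction energy at B3LYP-D3(BJ)/def2-SVP in the gas phase, in electronic energy, between the separate, relaxed molecules of the two sides.

What does a change of basis set alone give? The next level is B3LYP-D3(BJ)/def2-TZVP, on the same structures. Its single point yields a 38.6 kcal/mol barrier at B3LYP-D3(BJ)/def2-TZVP//B3LYP-D3(BJ)/def2-SVP in the gas phase, in electronic energy, above the reactant at its lowest located minimum. Alongside it comes a 5.8 kcal/mol reaction energy at B3LYP-D3(BJ)/def2-TZVP//B3LYP-D3(BJ)/def2-SVP in the gas phase, in electronic energy, between the separate, relaxed molecules of the two sides. In electronic energy in the gas phase, the change from B3LYP-D3(BJ)/def2-SVP to B3LYP-D3(BJ)/def2-TZVP//B3LYP-D3(BJ)/def2-SVP lowers the barrier, counted from the reactant at its lowest located minimum, by 1.3 kcal/mol.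

And with a different functional on the basis set of the geometry? Take PBE0-D3(BJ)/def2-SVP. That single point yields a 42.0 kcal/mol barrier at PBE0-D3(BJ)/def2-SVP//B3LYP-D3(BJ)/def2-SVP in the gas phase, in electronic energy, above the reactant at its lowest located minimum. Alongside it comes a 13.7 kcal/mol reaction energy at PBE0-D3(BJ)/def2-SVP//B3LYP-D3(BJ)/def2-SVP in the gas phase, in electronic energy, between the separate, relaxed molecules of the two sides. In electronic energy in the gas phase, the change from B3LYP-D3(BJ)/def2-SVP to PBE0-D3(BJ)/def2-SVP//B3LYP-D3(BJ)/def2-SVP raises the barrier, counted from the reactant at its lowest located minimum, by 2.1 kcal/mol.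

Which numbers come from the remaining functional, taken with two basis sets? M06-2X/6-31G(d) comes first, with a 50.4 kcal/mol barrier at M06-2X/6-31G(d)//B3LYP-D3(BJ)/def2-SVP in the gas phase, in electronic energy, above the reactant at its lowest located minimum. Beside it stands a 16.3 kcal/mol reaction energy at M06-2X/6-31G(d)//B3LYP-D3(BJ)/def2-SVP in the gas phase, in electronic energy, between the separate, relaxed molecules of the two sides. In electronic energy in the gas phase, the change from B3LYP-D3(BJ)/def2-SVP to M06-2X/6-31G(d)//B3LYP-D3(BJ)/def2-SVP raises the barrier, counted from the reactant at its lowest located minimum, by 10.5 kcal/mol.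

Then M06-2X/6-311+G(d,p) gives a 47.5 kcal/mol barrier at M06-2X/6-311+G(d,p)//B3LYP-D3(BJ)/def2-SVP in the gas phase, in electronic energy, above the reactant at its lowest located minimum. Beside that barrier stands an 11.8 kcal/mol reaction energy at M06-2X/6-311+G(d,p)//B3LYP-D3(BJ)/def2-SVP in the gas phase, in electronic energy, between the separate, relaxed molecules of the two sides. In electronic energy in the gas phase, the change from B3LYP-D3(BJ)/def2-SVP to M06-2X/6-311+G(d,p)//B3LYP-D3(BJ)/def2-SVP raises the barrier, counted from the reactant at its lowest located minimum, by 7.6 kcal/mol.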